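Which bonds have to be made and broken in `CCC=[C:9]=[O:8].CC[C:2](C)=[C:4]=O>>CC/C=[C:9]1\[O:8][C:4](=O)[C@@:2]1(C)CC`, and how far apart do two kinds of calculation put the barrier of this step?

The step drawn here, read from left to right, is a [2+2] cycloaddition of two ketenes to a 4-alkylidene beta-lactone (the diketene type).

Two bonds have to be made, C2-C9 and C4-O8. No bond is broken outright in this step. C2-C4 drops to a single bond, and C9-O8 drops to a single bond.

Take the partners one at a time. The first ketene is `CCC=[C:9]=[O:8]`. Its central carbon, C9, is doubly bonded to O8 on one side and, on the other, to a carbon that bears one hydrogen and an ethyl group. That outer carbon-carbon double bond stays as it is, and the new bonds use C9 and O8.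

The second ketene is `CC[C:2](C)=[C:4]=O`. Its central carbon is C4, doubly bonded to an oxygen of its own and to C2. C2 is the outer ketene carbon. It bears a methyl group and an ethyl group and carries no hydrogen. This oxygen on C4 gains no new bond, and the new bonds use C2 and C4. No hydrogen changes its place anywhere in the step.

The product is `CC/C=[C:9]1\[O:8][C:4](=O)[C@@:2]1(C)CC`. What is new in it is a four-membered ring of C2, C4, O8 and C9. In that ring C4 keeps its carbonyl oxygen, C9 bears the double bond outside the ring, and C2 is a stereocentre holding the methyl and ethyl groups.

Counted from the separated molecules: electronic energies, gas phase, geometries from B3LYP-D3(BJ)/def2-SVP throughout.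

15.3 kcal/mol at B3LYP-D3(BJ)/def2-SVP, 18.0 kcal/mol at B3LYP-D3(BJ)/def2-TZVP: this step's barrier moves by +2.7 kcal/mol between the two.

Its class, 266 steps computed alike, has a median of +2.5 kcal/mol for that change, with eight of ten from +1.2 kcal/mol to +3.4 kcal/mol: this step lies inside that span.

For a next step of this class computed alike: add the class's median to the barrier at B3LYP-D3(BJ)/def2-SVP and allow for 1.3 kcal/mol: so near the sum came to the barrier at B3LYP-D3(BJ)/def2-TZVP in eight of ten or more of these steps.

For this step the sum is 17.8 kcal/mol and the barrier at B3LYP-D3(BJ)/def2-TZVP 18.0 kcal/mol: 0.2 kcal/mol apart, within the allowance.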